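Bonds to track in `C[N+:8](=[CH2:1])[C-:10](C#N)[CH:2]=[C:7](C)[CH3:3]>>C[N:8]([CH3:1])/[C:10](C#N)=[CH:2]\[C:7](C)=[CH2:3]`: H3-C1 forms and H3-C3 breaks, with H3 passing from C3 to C1. As drawn, from left to right, this step is a [1,6] shift of hydrogen from a methyl group, cis to the dipole on the far carbon of the vinyl group, to the methylene end of a vinyl azomethine ylide, giving an N-methyl-1-aminodiene.

Left side, the ylide: formal plus on N8, formal minus on C10. N8 has three partners: a methyl group, C10, and C1 through a double bond. C1 is the methylene end, with two hydrogens. C10 bears the cyano group and is joined to C2. C2 has one hydrogen and a double bond to C7. C7 carries two methyl groups, and one of these is C3, the carbon holding H3.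

Right side, the diene: no formal charges anywhere. C1, now bonded to the former H3, is a methyl group, and N8 is a neutral amine nitrogen carrying two methyl groups and C10. N8-C1 drops to a single bond. C3, now without H3, is a methylene end, and C3-C7 rises to a double bond. C7-C2 drops to a single bond. C2-C10 rises to a double bond. As drawn, N8 and C7 stand cis across C2-C10.

One set of geometries, optimised at B3LYP-D3(BJ)/def2-SVP, serves both levels; a reaction energy is the difference between the reactant and the product, each at its lowest located minimum; electronic energies in the gas phase are used throughout. From M06-2X/def2-TZVP to ωB97M-V/def2-TZVP this step's reaction energy goes from -13.5 kcal/mol to -15.7 kcal/mol; that is a shift of -2.2 kcal/mol. In this class, with 127 steps counted, the shift has a median of -1.7 kcal/mol, eight of ten from -2.6 kcal/mol to -1.0 kcal/mol; among those counted, this step lies inside that span. Given a further step of the class, take 1.7 kcal/mol off the value at M06-2X/def2-TZVP, and the result estimates that step's reaction energy at ωB97M-V/def2-TZVP, usually to within 0.9 kcal/mol, that span's farthest reach from its median; such a margin covers the move from one level to the other and says nothing of the error left at the second; the margin, 0.9 kcal/mol, is more than half of the median's 1.7 kcal/mol: the rule tells which way the reaction energy shifts rather than by how much. For this step the rule yields -13.5 kcal/mol less 1.7 kcal/mol, that is -15.2 kcal/mol; the calculation at ωB97M-V/def2-TZVP has -15.7 kcal/mol, a gap of 0.5 kcal/mol, inside the margin; taken over unchanged, the value at M06-2X/def2-TZVP would lie 2.2 kcal/mol from the one at ωB97M-V/def2-TZVP.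

How often such an estimate holds was counted on some computed cases of the class; for further cases it may hold less often.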